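Let us start with what the forecaster has on the board and what it lacks. It has the two drawn structures, the list of bonds that change, and the question; it has no number from any calculation. The reactant is `C[C:2]1=[C:3](N)[NH:7][CH2:6][CH:8]1C`, a five-membered ring in which C2 and C3 share a double bond, C3 carries an amino group, N7 sits between C3 and C6, and C8 bears a methyl group. The product is `C/[C:2](=[C:3](\N)[NH+:7]=[CH2:6])[CH-:8]C`, an open chain with a formal negative charge on C8 and a formal positive charge on N7. As drawn, C8-C6 breaks, and C6-N7 rises to a double bond.

Now the reasoning. The forecaster pictured the cleavage as heterolytic, with both electrons of the bond staying on C8. It reasoned that a species with separated charges should lie high above the neutral ring when no solvent is there to help. The forecaster judged that the amino group and the allylic conjugation would help only a little. It therefore expected a very high barrier, one that would mostly mirror the energy cost of reaching the product. The forecaster argued that a transition state on such a climb should look like the product, so it expected a late saddle point. The breaking bond should then be long at that point, with charge already developed.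

We turn to the calculation, beginning with geometry. The ring bond starts from a C8-C6 distance of 1.55 Å at the reactant end of the path, and the calculation gives a C8-C6 distance of 2.52 Å at the transition state. A word on definitions: by bond order is meant the Wiberg bond order in the IAO basis, by charge the IAO charge. At the saddle point the calculation gives a bond order of 0.41 for C8-C6 at the transition state, and C8-C6 stands at 69% of its change in bond order. The neighbouring bonds show a bond order of 1.42 for C8-C2 and a bond order of 1.26 for C6-N7, and next to them stands a bond order of 1.38 for C3-C2. For the two carbon atoms that part, the calculation gives C8 with a charge of -0.17 e and C6 with a charge of -0.32 e. By these charges, the guess that the negative charge would already have gathered on C8 does not hold: C6 is the more negative of the two. As for the course of the path, the path has a single stage.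

Now we need energies, and the convention comes with them: the level is B3LYP-D3(BJ)/def2-SVP in the gas phase and the energies are given in electronic energy, unless something else is named; a barrier is counted from the minimum at the reactant end of the path. The calculation gives a 53.0 kcal/mol barrier in electronic energy above the minimum at the reactant end of the path at B3LYP-D3(BJ)/def2-SVP in the gas phase. For the whole step it gives a reaction energy of 42.4 kcal/mol in electronic energy between the minima at the two ends of the path at B3LYP-D3(BJ)/def2-SVP in the gas phase.

That leaves the verdicts, item by item. On the place of the saddle point along the path: the blind forecast that the transition state would be late holds: the saddle point is late. On the breaking bond: the blind forecast of 2.30 Å for C8-C6 at the transition state came out 0.22 Å too short. On the barrier: the blind forecast of 58.0 kcal/mol for the barrier in electronic energy above the minimum at the reactant end of the path at B3LYP-D3(BJ)/def2-SVP in the gas phase came out 5.0 kcal/mol too high. With the geometries unchanged, a better level, ωB97M-V/def2-TZVP, gives this step a barrier of 60.2 kcal/mol and a reaction energy of +51.7 kcal/mol.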